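Question: for the reaction `O[CH3:6].O=[C:1]=[N:9][C-:8]=[NH2+:3]>>O=[C:1](/[N:9]=[CH:8]/[NH2:3])[CH2:6]O`, describe how the bonds change along the computed path, where the transition state lies and how high it is.

Answer. The structures come first. The one partner, `O[CH3:6]`, is a carbon atom, C6, that carries a hydroxyl group and three hydrogen atoms, of which H6 is the one that reacts. The other partner, `O=[C:1]=[N:9][C-:8]=[NH2+:3]`, is a chain. At one end stands the nitrogen N3 with its two hydrogen atoms and a formal positive charge. N3 is drawn with a double bond to C8, which bears a formal negative charge and no hydrogen. C8 is joined to N9, and N9 is drawn with a double bond to C1, which in turn is doubly bonded to an oxygen atom at the other end of the chain. In the product, `O=[C:1](/[N:9]=[CH:8]/[NH2:3])[CH2:6]O`, the former H6 sits on C8, and C6, still with its hydroxyl group, sits on C1, which remains a carbonyl carbon.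

From the drawings the list of changes can be read. C6-H6 breaks. C8-H6 forms. C6-C1 forms. Within the chain, N3-C8 drops to a single bond, C8-N9 rises to a double bond, and C1-N9 drops to a single bond. The atoms C6, H6, C8, N9 and C1 make up a ring of five at the transition state, and N3-C8 lies outside that ring.

Three things are open. Does the path have an intermediate or a single stage? Where on it does the transition state lie, and how far have the bonds to H6 come there? How high is the barrier?

Two conventions are needed for the walk along the path: the bond orders are of Wiberg's kind, in the IAO basis and the charges are IAO charges. Further, energies are given in electronic energy at B3LYP-D3(BJ)/def2-SVP in the gas phase, unless something else is named, and a barrier is counted from the complex of the two partners.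

At the reactant end the things to look at are the distance of H6 from C8 and of C6 from C1, next to the bond that still holds H6: at 1% of the stretch of the path in which the bonds change the electronic energy at B3LYP-D3(BJ)/def2-SVP in the gas phase is 9.3 kcal/mol above the complex of the two partners, with C8-H6 at 1.95 Å (bond order 0.06), C6-C1 at 2.69 Å (0.02), C6-H6 at 1.10 Å (0.88).

On the shape of the whole path, the path has a single stage. As to the position of its top, the transition state lies at 48% of the stretch of the path in which the bonds change. The molecule at that point deserves a look at the hydrogen between its two carbon atoms and at the gap between C6 and C1: at 48% of the stretch of the path in which the bonds change the electronic energy at B3LYP-D3(BJ)/def2-SVP in the gas phase is 30.4 kcal/mol above the complex of the two partners, with C8-H6 at 1.46 Å (bond order 0.41), C6-C1 at 2.23 Å (0.29), C6-H6 at 1.36 Å (0.48). For the two bonds to H6, C6-H6 and C8-H6 are about equally far along at the transition state. By the same measure, judged by how far the bond changes have come, the transition state is central.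

The height of the top is a barrier in electronic energy above the complex of the two partners at B3LYP-D3(BJ)/def2-SVP in the gas phase that comes to 30.4 kcal/mol. A single-point energy on the same geometry yields a barrier in electronic energy above the complex of the two partners at ωB97M-V/def2-TZVP//B3LYP-D3(BJ)/def2-SVP in the gas phase that comes to 34.2 kcal/mol.

Beyond the top, the place of H6 and the remaining distance between C6 and C1 are what to look at next: at 74% of the stretch of the path in which the bonds change the electronic energy at B3LYP-D3(BJ)/def2-SVP in the gas phase is 1.0 kcal/mol below the complex of the two partners, with C8-H6 at 1.10 Å (bond order 0.87), C6-C1 at 2.06 Å (0.68), C6-H6 at 1.99 Å (0.04).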